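`O=C(C(F)(F)F)[C:1]#[N+:2][S-:3].CC[C:5]#[C:4]C(=O)OC`

I start with what is drawn. C1 carries a carbonyl group with a trifluoromethyl group on it, and C1 is triple-bonded to N2. N2 holds the positive formal charge and S3, bonded to N2, holds the negative one. In the other molecule, C4 carries the ester group and C5 carries an ethyl group, with a triple bond between C4 and C5. I write the step out: `O=C(C(F)(F)F)[C:1]#[N+:2][S-:3].CC[C:5]#[C:4]C(=O)OC>>CC[c:5]1[s:3][n:2][c:1](C(=O)C(F)(F)F)[c:4]1C(=O)OC`. On the right I see a five-membered ring. I count two new bonds: C1-C4 forms and S3-C5 forms. The step drawn here, read from left to right, is a 1,3-dipolar cycloaddition of a nitrile sulfide to an alkyne.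

Now my questions. How high is the saddle point between these two sides? How much energy comes free? How far do these numbers differ from level to level?

I fix the geometries. The saddle point and the minima on both sides were optimised at B3LYP-D3(BJ)/def2-SVP, and every other level here is a single point on those geometries. The level is B3LYP-D3(BJ)/def2-SVP in the gas phase and the energies are given in electronic energy, unless something else is named; a barrier is counted from the separated molecules. I begin there. The saddle point stands at a barrier in electronic energy above the separated molecules at B3LYP-D3(BJ)/def2-SVP in the gas phase that comes to 2.3 kcal/mol. For the two sides, the calculation gives a -87.0 kcal/mol reaction energy in electronic energy between the separate, relaxed molecules of the two sides at B3LYP-D3(BJ)/def2-SVP in the gas phase.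

I keep the basis set and swap the functional. That brings a barrier in electronic energy above the separated molecules at PBE0-D3(BJ)/def2-SVP//B3LYP-D3(BJ)/def2-SVP in the gas phase that comes to 2.4 kcal/mol, beside a -97.5 kcal/mol reaction energy in electronic energy between the separate, relaxed molecules of the two sides at PBE0-D3(BJ)/def2-SVP//B3LYP-D3(BJ)/def2-SVP in the gas phase. In electronic energy in the gas phase, the change from B3LYP-D3(BJ)/def2-SVP to PBE0-D3(BJ)/def2-SVP//B3LYP-D3(BJ)/def2-SVP moves the barrier, counted from the separated molecules, by 0.1 kcal/mol, which counts as about the same.

Now I change functional and basis set in one move. Here I find a barrier in electronic energy above the separated molecules at ωB97M-V/def2-TZVP//B3LYP-D3(BJ)/def2-SVP in the gas phase that comes to 6.2 kcal/mol, beside a -96.3 kcal/mol reaction energy in electronic energy between the separate, relaxed molecules of the two sides at ωB97M-V/def2-TZVP//B3LYP-D3(BJ)/def2-SVP in the gas phase. In electronic energy in the gas phase, the change from B3LYP-D3(BJ)/def2-SVP to ωB97M-V/def2-TZVP//B3LYP-D3(BJ)/def2-SVP raises the barrier, counted from the separated molecules, by 3.8 kcal/mol.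

The next single point carries a barrier in electronic energy above the separated molecules at B3LYP/6-31G(d)//B3LYP-D3(BJ)/def2-SVP in the gas phase that comes to 11.2 kcal/mol, beside a -77.1 kcal/mol reaction energy in electronic energy between the separate, relaxed molecules of the two sides at B3LYP/6-31G(d)//B3LYP-D3(BJ)/def2-SVP in the gas phase. In electronic energy in the gas phase, the change from B3LYP-D3(BJ)/def2-SVP to B3LYP/6-31G(d)//B3LYP-D3(BJ)/def2-SVP raises the barrier, counted from the separated molecules, by 8.8 kcal/mol.

One last single point remains. The two sides stand apart by a -87.9 kcal/mol reaction energy in electronic energy between the separate, relaxed molecules of the two sides at B3LYP-D3(BJ)/6-31G(d)//B3LYP-D3(BJ)/def2-SVP in the gas phase. In electronic energy in the gas phase, the change from B3LYP-D3(BJ)/def2-SVP to B3LYP-D3(BJ)/6-31G(d)//B3LYP-D3(BJ)/def2-SVP moves the barrier, counted from the separated molecules, by 0.5 kcal/mol, which counts as about the same. The saddle point carries a barrier in electronic energy above the separated molecules at B3LYP-D3(BJ)/6-31G(d)//B3LYP-D3(BJ)/def2-SVP in the gas phase that comes to 1.9 kcal/mol, and counted from the complex it carries a barrier in electronic energy above the complex of the two partners at B3LYP-D3(BJ)/6-31G(d)//B3LYP-D3(BJ)/def2-SVP in the gas phase that comes to 12.9 kcal/mol. Keep basis-set superposition in mind: with a double-zeta basis, partners that sit close use each other's basis functions, so the complex and the saddle point both come out a few kcal/mol too low relative to the separated molecules.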